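`[CH:5]#[N+:6][NH-:3].C[C:7](C)=[CH:2]C=O`

The ring of atoms in which the bonds change has five members at the saddle point, C5, N6, N3, C7 and C2, and the reaction as drawn is `[CH:5]#[N+:6][NH-:3].C[C:7](C)=[CH:2]C=O>>C[C:7]1(C)[NH:3][N:6]=[CH:5][C@@H:2]1C=O`. As drawn, from left to right, this step is a 1,3-dipolar cycloaddition of a nitrile imine to an alkene.

The nitrile imine `[CH:5]#[N+:6][NH-:3]` is a chain of three heavy atoms. C5 at one end bears one hydrogen and is drawn with a triple bond to N6, which carries the formal positive charge and bears no hydrogen. N3 at the other end is joined to N6 by a single bond, bears one hydrogen and carries the formal negative charge. The alkene `C[C:7](C)=[CH:2]C=O` has its double bond between C7 and C2. C7 bears two methyl groups and no hydrogen; C2 bears one hydrogen and an aldehyde group, whose carbon is joined directly to C2.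

Two bonds form, and each joins one end of the three-atom chain to one carbon of the alkene. C5-C2 forms between the carbon end of the chain and the alkene carbon that bears the aldehyde group. N3-C7 forms between the nitrogen end of the chain and the alkene carbon that bears the two methyl groups. C5-N6 drops to a double bond, and C2-C7 drops to a single bond. N6-N3 is drawn as a single bond on both sides of the arrow. No hydrogen changes its atom in the drawing, and the carbon-oxygen double bond of the aldehyde group is drawn the same on both sides.

In the product `C[C:7]1(C)[NH:3][N:6]=[CH:5][C@@H:2]1C=O`, a five-membered ring contains both nitrogens as neighbours, and the formal charges of the chain are gone. C7 now bears N3 and its two methyl groups, and C2, with its aldehyde group, is a stereocentre drawn in one configuration.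

B3LYP-D3(BJ)/def2-SVP for energies, geometries and harmonic frequencies alike, ideal gases at 298.15 K and 1 atm each; in this class two molecules meet at the saddle point, and barriers count from the separated molecules. From electronic to Gibbs free energy a barrier adds three changes: zero-point energy, thermal enthalpy, and entropy times minus the temperature. A correction of +13.7 kcal/mol leads from 3.2 kcal/mol in electronic energy to 16.9 kcal/mol in free energy. The entropy term alone comes to +13.0 kcal/mol: at the saddle point two molecules move as one unit, and free motion has turned into vibration. 176 reactions counted for the class: a median correction of +13.2 kcal/mol, four in five between +12.5 kcal/mol and +14.3 kcal/mol; here it lies inside that range. Adding 13.2 kcal/mol to the electronic barrier of each of these reactions gave the one in free energy to within 1.1 kcal/mol in at least four cases in five: the margin to keep. 3.2 kcal/mol plus 13.2 kcal/mol makes 16.4 kcal/mol; computed: 16.9 kcal/mol; the gap, 0.5 kcal/mol, lies inside the margin.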